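Substituents at the reacting atoms, as drawn. The alkene is `COC(=O)[C:4](Br)=[CH2:10]`, the methyl ester of an acrylic acid with bromine on its alpha carbon: C4 carries the bromine and the ester group, and C10 is a methylene end with two hydrogens. So the double bond C10-C4 has both of its substituents on one carbon, and the ester carbonyl stands directly next to C4. The oxidant is `C[C:8](=[O:3])[O:7][OH:5]`, peracetic acid: C8 carries a methyl group, a double bond to O3 and a single bond to O7; O7 is joined to O5, and O5 carries H5. The whole step as drawn: `COC(=O)[C:4](Br)=[CH2:10].C[C:8](=[O:3])[O:7][OH:5]>>COC(=O)[C@@:4]1(Br)[CH2:10][O:5]1.C[C:8]([OH:3])=[O:7]`.

The step drawn here, read from left to right, is an epoxidation of an alkene by a peracid (the Prilezhaev reaction).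

Now the bookkeeping, atom by atom. O5 is the oxygen that moves: it starts out bonded to O7 and H5 and ends up bonded to the two alkene carbons. C10-O5 forms and C4-O5 forms in the same step, and with these the ring closes. The carbon-carbon link stays, but C10-C4 drops to a single bond. On the peracid side, O5-O7 breaks and O5-H5 breaks. H5 moves over to O3: H5-O3 forms, so the old carbonyl oxygen O3 ends up as the hydroxyl oxygen of acetic acid, `C[C:8](=[O:7])[OH:3]`. C8-O3 drops to a single bond and O7-C8 rises to a double bond, so O7, once a peroxide oxygen, is the new carbonyl oxygen. The two oxygens on C8 trade roles. Tally: three bonds form, two break, three change order.

The other product is the epoxide `COC(=O)[C@@:4]1(Br)[CH2:10][O:5]1`. As drawn it is a three-membered ring of two carbons and one oxygen. C4 keeps the bromine and the ester group and is a stereocentre in the product as drawn; C10 is now a ring methylene. The methyl group on C8 and the ester group on C4 look the same on both sides of the arrow.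

How far along have these bonds come at the saddle point, and where does that put this step in its class?

A bond's progress is the share made of its change in Wiberg bond order from end to end of the path; the energies, electronic, in the gas phase, at B3LYP-D3(BJ)/def2-SVP, count from the complex of the two partners.

The barrier comes to 27.2 kcal/mol, the reaction energy to -47.9 kcal/mol.

At the saddle point C10-O5 measures 1.81 Å (bond order 0.46), C4-O5 measures 2.31 Å (bond order 0.20), H5-O3 measures 1.65 Å (bond order 0.15), O5-H5 measures 1.01 Å (bond order 0.71) and O5-O7 measures 1.80 Å (bond order 0.53).

At the saddle point the several forming and breaking bonds have come 28% of their way on the mean; its class, 120 steps computed alike, has a median of 28%, with eight of ten from 23% to 32%: this step lies inside that span.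

Up to a reaction energy of -52.6 kcal/mol, their median, these steps make up the more downhill half, with saddle points at a median of 27%; the other half at 29%: in this class the bonds have come less far at the saddle points of the more downhill steps; this step is of the less downhill half.

Its class beside two others computed alike, in the order of their median reaction energies; each gives that median and the median of how far the bonds have come at the saddle points: this step's class, 120 steps: -52.6 kcal/mol, 28%; a six-electron ring closure of a dienylketene to a cyclohexa-2,4-dienone, 94 steps: -28.2 kcal/mol, 28%; a loss of dihydrogen from a cyclohexa-1,4-diene to an arene, 45 steps: -3.4 kcal/mol, 47%.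

A next step of this step's class has 5 points to allow for around the class's median: eight of ten or more of its steps keep within that; less far the more downhill that next step is.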